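Start at the reactant end of the path, with `C[N+:1](C)([C@H:4](CC#N)[CH3:9])[O-:5]`. What can be read from this drawing alone, and what has to be asked of the calculation? N1 carries a formal positive charge and is bonded to two methyl groups, to C4 and to O5, which carries a formal negative charge. C4 holds one hydrogen, a cyanomethyl group and C9. C9 is a methyl carbon, and H9 is one of its three hydrogens.

The product end can be read in the same way. One product is `[CH2:9]=[CH:4]CC#N`, in which C4 and C9 are the two ends of a double bond. The other is `C[N:1](C)[OH:5]`, in which the former H9 is bonded to O5. The whole change is `C[N+:1](C)([C@H:4](CC#N)[CH3:9])[O-:5]>>N#CC[CH:4]=[CH2:9].C[N:1](C)[OH:5]`. Setting the two ends side by side, H9-C9 breaks, C4-N1 breaks, H9-O5 forms, and C9-C4 rises to a double bond. So two bonds break and one forms, and H9 moves from C9 to O5.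

A drawing of the two ends fixes what must change and leaves open how it happens. Three things have to be known. How high is the barrier? Where on the path does the transition state lie? And do H9-C9 and H9-O5 change together, or one after the other? Each of these questions calls for a number or a finding, and each number has to say what it is. What follows is electronic energy at B3LYP-D3(BJ)/def2-SVP in the gas phase wherever nothing else is named, with each barrier counted from the minimum at the reactant end of the path. The bond orders are of Wiberg's kind, in the IAO basis.

Now follow the path towards the product end. The things to inspect on the way are where H9 stands between C9 and O5, and how long C4-N1 has become. At 50% of the stretch of the path in which the bonds change the electronic energy at B3LYP-D3(BJ)/def2-SVP in the gas phase is 14.5 kcal/mol above the minimum at the reactant end of the path, with H9-O5 at 1.39 Å (bond order 0.30), H9-C9 at 1.23 Å (0.61), C4-N1 at 2.10 Å (0.44).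

Is this point the summit, or does the summit lie elsewhere? A sceptic asks for the position separately, and the calculation answers that the transition state comes at 53% of the stretch of the path in which the bonds change. How high is that summit? The climb to it comes out as a 15.1 kcal/mol barrier in electronic energy above the minimum at the reactant end of the path at B3LYP-D3(BJ)/def2-SVP in the gas phase. Beside that figure stands a 24.2 kcal/mol barrier in electronic energy above the minimum at the reactant end of the path at ωB97M-V/def2-TZVP//B3LYP-D3(BJ)/def2-SVP in the gas phase.

Energy is one measure of the summit, and the bonds give another. Measured on the bonds, what sort of transition state is this? Judged by how far the bond changes have come, the transition state is central.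

The question about the moving hydrogen is still open. Its two bonds have to be compared along the whole path and at the summit itself. Along the path H9-C9 and H9-O5 change together, and at the transition state, H9-C9 and H9-O5 are about equally far along.

One place remains to inspect, the far end of the stretch, with the same three bonds in view. Where does H9 stand now, what is left of the link from C4 to N1, and what energy does the system have there? At 99% of the stretch of the path in which the bonds change the electronic energy at B3LYP-D3(BJ)/def2-SVP in the gas phase is 1.4 kcal/mol above the minimum at the reactant end of the path, with H9-O5 at 0.98 Å (bond order 0.80), H9-C9 at 1.98 Å (0.06), C4-N1 at 2.52 Å (0.08).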